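How does the azide chain of nitrogens in this molecule end up inside a ring, and what does the path there look like?

Good question, and the way to take it is slowly, atom by atom. We begin at the reactant end of the path, with the molecule on the left of the step as drawn here: `C/[N:9]=[C:3](\c1ccc(-c2cccnc2)cc1)[N:7]=[N+:4]=[N-:2]>>C[n:9]1[c:3](-c2ccc(-c3cccnc3)cc2)[n:7][n:4][n:2]1`. The step drawn here, read from left to right, is an azide-tetrazole ring closure.

Read the left side with me. C3 is the central carbon. It carries three things: a benzene ring, which in turn bears a pyridine ring at its para position; N9, joined to C3 by a double bond and carrying a methyl group; and N7, the inner nitrogen of the azide group. That azide group runs from N7 through N4 to N2, with a formal positive charge on N4 and a formal negative charge on N2. Now walk along the atoms N9, C3, N7, N4, N2. The two ends of that walk are N9 and N2, so a bond between them closes a ring. The right side shows exactly that. There the molecule holds a five-membered ring of one carbon and four nitrogens, with the methyl group on one of the nitrogens and the benzene ring on the carbon.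

We shall talk about bond orders along the way, and by bond order is meant the Wiberg bond order in the IAO basis. One new bond forms, N9-N2. Three others keep their atoms joined and change in order: C3-N7 goes up, while N9-C3 and N4-N2 go down.

That leaves some open questions. Where on the path does the transition state lie? How high is it? How far has N9-N2 come at different places along the way? And how does the energy of the ring compare with that of the open chain?

For the numbers, what follows is electronic energy at B3LYP-D3(BJ)/def2-SVP in the gas phase wherever nothing else is named, with each barrier counted from the minimum at the reactant end of the path.

Take the place of the transition state. The transition state comes at 32% of the stretch of the path in which the bonds change. Does that put it toward the reactant side or the product side of the change? Judged by how far the bond changes have come, the transition state is early. What is there to look at in the molecule at this place? The pair N9 and N2, the two ends of the walk we took. 32% into the stretch of the path in which the bonds change, the electronic energy at B3LYP-D3(BJ)/def2-SVP in the gas phase stands at 13.0 kcal/mol above the minimum at the reactant end of the path; N9-N2 is 2.20 Å long (bond order 0.32).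

How high is the climb? The calculation finds a 13.0 kcal/mol barrier in electronic energy above the minimum at the reactant end of the path at B3LYP-D3(BJ)/def2-SVP in the gas phase. Beside it stands a 13.8 kcal/mol barrier in electronic energy above the minimum at the reactant end of the path at ωB97M-V/def2-TZVP//B3LYP-D3(BJ)/def2-SVP in the gas phase. And how many stages does the path run through? The path has a single stage.

Now stay with the same pair of atoms and follow the new bond onward. At which place on the stretch has N9-N2 covered the midpoint of its change? N9-N2 reaches half of its change at 58% of the stretch of the path in which the bonds change. Then look once again at the length and bond order of N9-N2, and at where the energy of the molecule stands. 96% into the stretch of the path in which the bonds change, the electronic energy at B3LYP-D3(BJ)/def2-SVP in the gas phase stands at 11.2 kcal/mol below the minimum at the reactant end of the path; N9-N2 is 1.46 Å long (bond order 1.10).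

Note that the point at 96% of that stretch is not the path's end: its energy stands 6.9 kcal/mol above the minimum at the product end of the path. Across the whole step, the calculation gives a -18.1 kcal/mol reaction energy in electronic energy between the minima at the two ends of the path at B3LYP-D3(BJ)/def2-SVP in the gas phase.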